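How high is the pass out of this three-membered ring? I start from the drawing: `COC(=O)CC(C)(C)[C:8]1([Cl:3])[N:1]=[N:6]1>>COC(=O)CC(C)(C)[C:8][Cl:3].[N:1]#[N:6]`. The step drawn here, read from left to right, is a loss of dinitrogen from a diazirine to a carbene.

I read the ring. C8, N1 and N6 make it up, and N1 and N6 are doubly bonded to each other. C8 carries Cl3 and a carbon with two methyl groups. That carbon leads through a methylene group to the ester group. Now the bookkeeping. C8-N1 breaks. C8-N6 breaks. No bond forms as drawn. N1 and N6 leave as dinitrogen, and C8 stays with Cl3 and the carbon chain.

Two questions are open. How does the ring look at the saddle point? And how much of each bond is left there? I take the lengths. The starting ring has C8-N1 at 1.45 Å at the reactant end of the path and C8-N6 at 1.45 Å. The saddle point has C8-N1 at 1.77 Å and C8-N6 at 2.06 Å at the transition state. The saddle point is central. Along the path the bonds change in one stage.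

Now the bond orders. The bond orders are of Wiberg's kind, in the IAO basis and the charges are IAO charges, at B3LYP-D3(BJ)/def2-SVP. The bond order of C8-N1 at the transition state, 0.63, is larger than that of C8-N6, 0.51. C8-N1 has covered 35% of the way to its product bond order at the transition state, and C8-N6 has covered 48% of the way to its product bond order. I check the nitrogens next and find an N1-N6 bond order of 2.40.

Does charge move onto C8? I compare two points. The reactant has C8 with a charge of 0.15 e at the reactant end of the path. The saddle point has C8 with a charge of -0.06 e at the transition state.

Now I return to my opening question, the height. Here the level is ωB97M-V/def2-TZVP//B3LYP-D3(BJ)/def2-SVP in the gas phase, energies are told in electronic energy with zero-point energy and a barrier is measured from the reactant at its lowest located minimum, save where something else is named. In the calculation, the climb comes out as a barrier of 33.6 kcal/mol above the reactant at its lowest located minimum, in electronic energy with zero-point energy at ωB97M-V/def2-TZVP//B3LYP-D3(BJ)/def2-SVP in the gas phase. Where does the step end? Computed, it ends with a 4.5 kcal/mol reaction energy between the separate, relaxed molecules of the two sides, in electronic energy with zero-point energy at ωB97M-V/def2-TZVP//B3LYP-D3(BJ)/def2-SVP in the gas phase.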